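`FC(F)(F)[CH2:10]/[CH:3]=[CH:9]\[CH:6]=[CH:7]/[CH:11]=[CH2:2]>>FC(F)(F)/[CH:10]=[CH:3]/[CH:9]=[CH:6]\[CH:7]=[CH:11]/[CH3:2]`

`Fc1ccc([CH2:10]/[CH:3]=[CH:9]\[CH:6]=[CH:7]/[CH:11]=[CH2:2])cc1>>Fc1ccc(/[CH:10]=[CH:3]/[CH:9]=[CH:6]\[CH:7]=[CH:11]/[CH3:2])cc1`

Each of the two reactions drawn here, read from left to right, is a [1,7]-sigmatropic hydrogen shift.

One group is the whole difference between the two structures: C10 carries a trifluoromethyl group in the trifluoromethyl member and a 4-fluorophenyl ring in the 4-fluorophenyl member. In that ring the fluorine stands para to the carbon joined to C10. The rest of each reactant is the same open chain of seven carbons, running C2, C11, C7, C6, C9, C3, C10. C2 is a bare methylene end. Three double bonds alternate with single bonds from C2 along to C3, and C10 is a saturated carbon holding H10. In both members the H10-C10 bond breaks and the H10-C2 bond forms. Along the chain, C11-C2, C6-C7 and C3-C9 each drop to a single bond, while C10-C3, C9-C6 and C7-C11 each rise to a double bond. The changed group sits directly on C10, a reacting atom, at the end of the chain opposite C2. Its own bond to C10 is drawn alike on both sides. Each product is a conjugated triene with a methyl group at C2, and with the changed group on C10, now a double-bonded carbon holding one hydrogen.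

The barriers are given at B3LYP-D3(BJ)/def2-SVP, in the gas phase, all of them; both kinds of energy are computed on one set of geometries, optimised at B3LYP-D3(BJ)/def2-SVP, with the harmonic frequencies from there; at 1.0 kcal/mol or less a gap counts as too close to call; the two barriers have the same kind of zero: the reactant at its lowest located minimum; for the free energies every molecule counts as an ideal gas at 1 atm and 298.15 K.

The trifluoromethyl member comes to a barrier of 21.2 kcal/mol in electronic energy, the 4-fluorophenyl member to one of 18.2 kcal/mol, a gap of 3.0 kcal/mol with the 4-fluorophenyl member as the lower.

In free energy the barrier is 20.7 kcal/mol for the trifluoromethyl member and 18.0 kcal/mol for the 4-fluorophenyl member; the gap is 2.7 kcal/mol, and the lower barrier is the 4-fluorophenyl member's.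

With the change of the kind of energy the trifluoromethyl member's barrier moves by -0.5 kcal/mol and the 4-fluorophenyl member's by -0.2 kcal/mol; taken as the 4-fluorophenyl member's barrier less the trifluoromethyl member's, the gap is -3.0 kcal/mol in electronic energy and -2.7 kcal/mol in free energy, a move of 0.3 kcal/mol.

Taking the counted pairs of the class together, 164 pairs of 66 reactions, a single barrier moves by a median of 0.7 kcal/mol, the gap of a pair by a median of 0.3 kcal/mol, signs left aside; eight of ten gaps stay within 0.7 kcal/mol; among the 102 pairs with a called gap in electronic energy the order is the same in free energy for 79, the other way round for none and too close to call for 23; the count takes in this pair too.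

Where a further pair of the class comes in, the estimate of the gap in free energy is the gap in electronic energy, to within 0.7 kcal/mol in eight cases of ten; a single barrier is another matter: its median move, 0.7 kcal/mol, is at least twice the gap's, 0.3 kcal/mol; these numbers are on the change of the kind of energy alone, not on how true the harmonic treatment is.

The gap of this pair moves by 0.3 kcal/mol, which lies within the 0.7 kcal/mol that covers eight cases of ten; and the order stands: the lower barrier is the 4-fluorophenyl member's in electronic energy and in free energy.

How often such an estimate holds was counted on some computed cases of the class; for further cases it may hold less often.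

B3LYP-D3(BJ)/def2-SVP puts the electronic barriers too low: on the same geometries ωB97M-V/def2-TZVP gives 28.1 kcal/mol for the trifluoromethyl member and 25.2 kcal/mol for the 4-fluorophenyl member.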